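I start at the reactant end, with two separate molecules and every bond as drawn. The reaction is `CC(C)[C:5]([C:1](C)=[O:8])=[C:4]=[O:3].C[CH:6]=[O:2]>>CC(C)[C:5]1=[C:1](C)[O:8][C@H:6](C)[O:2][C:4]1=[O:3]`. As drawn, from left to right, this step is a [4+2] cycloaddition of an alpha-oxoketene with a carbonyl compound to a 1,3-dioxin-4-one.

I take the ketene partner, `CC(C)[C:5]([C:1](C)=[O:8])=[C:4]=[O:3]`. C5 is the hub. It carries an isopropyl group, C1 and C4. C1 carries a methyl group and a double bond to O8. C4 is double-bonded to C5 and to O3. I read off a chain now: O8 double to C1, C1 single to C5, C5 double to C4. That chain has four atoms, and its two ends are O8 and C4.

The other partner is `C[CH:6]=[O:2]`. C6 carries a methyl group and a hydrogen, and it is double-bonded to O2. That pair of atoms is what the chain's two ends have to meet.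

Now I count what must change. Two bonds form: O8-C6 and C4-O2. Each end of the chain takes one atom of the other partner, so a ring closes. The drawn product is `CC1=C(C(C)C)C(=O)O[C@@H](C)O1`, and its ring has six members.

I go round that ring with the drawing in hand. C1-C5 rises to a double bond. O8-C1 drops to a single bond. C5-C4 drops to a single bond. C6-O2 drops to a single bond. That settles what the drawing can tell me.

The path comes next, and I fix my terms for it. For all that comes, energies are given in electronic energy at B3LYP-D3(BJ)/def2-SVP in the gas phase, unless something else is named, and a barrier is counted from the complex of the two partners. For the bonds, charges are IAO charges and bond orders are Wiberg bond orders in the IAO basis.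

Where does the transition state lie? In the calculation, the transition state lies at 33% of the stretch of the path in which the bonds change.

How high does it stand? The calculation finds a barrier in electronic energy above the complex of the two partners at B3LYP-D3(BJ)/def2-SVP in the gas phase that comes to 8.7 kcal/mol. Beside it stands a barrier in electronic energy above the complex of the two partners at ωB97M-V/def2-TZVP//B3LYP-D3(BJ)/def2-SVP in the gas phase that comes to 11.8 kcal/mol.

How far have the two forming bonds come there? The two forming bonds have made 17% of their change in bond order at the transition state, on average: by that measure (under 40% early, over 60% late) it is early; where it lies on the way, in per cent of the stretch, is another measure. Along the path the bonds change in one stage.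

I move on along the path. The atoms to watch are O8 and C6, then C4 and O2. At 49% of the stretch of the path in which the bonds change the electronic energy at B3LYP-D3(BJ)/def2-SVP in the gas phase is 7.5 kcal/mol above the complex of the two partners, with O8-C6 at 2.08 Å (bond order 0.26), C4-O2 at 1.89 Å (0.37).

I stay with those four atoms and go to the far part of the stretch, still reading O8 against C6 and C4 against O2. At 97% of that stretch the energy is -22.0 kcal/mol, with O8-C6 at 1.45 Å (bond order 0.88), C4-O2 at 1.41 Å (0.93).

The point at 97% of that stretch is not the path's end: its energy stands 5.7 kcal/mol above the minimum at the product end of the path. The calculation gives a -27.7 kcal/mol reaction energy in electronic energy between the minima at the two ends of the path at B3LYP-D3(BJ)/def2-SVP in the gas phase.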